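I start with what the drawing gives me. I take the oxazol-2-yl member as drawn: `C[CH:2]=[N+:6]=[N-:4].c1coc([C:7]#[CH:8])n1>>C[C@H:2]1[N:6]=[N:4][CH:8]=[C:7]1c1ncco1`. The diazo partner is `C[CH:2]=[N+:6]=[N-:4]` in both members. Its carbon C2 bears a methyl group and one hydrogen. N6 is the central nitrogen of the diazo unit, and N4 is the terminal one. In the alkyne, C7 bears the oxazol-2-yl ring through the ring carbon between nitrogen and oxygen. C8 is the terminal carbon and bears one hydrogen. The other alkyne is `FC(F)[C:7]#[CH:8]`, with a difluoromethyl group on C7.

I write down what must happen. C2-C7 forms. N4-C8 forms. The product ring has five atoms: C2, N6, N4, C8 and C7. I fix the one change now. The varied group sits directly on C7, and C7 is an atom of the new bond C2-C7. Everything else in the two reactions is identical.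

What should that group do? The forecaster reasoned that the difluoromethyl group would act by induction alone and would not conjugate with the triple bond. The forecaster thought that the oxazol-2-yl ring would conjugate with the alkyne and would spread charge over the ring at the transition state. The forecaster concluded that the oxazol-2-yl member would have the lower barrier, and it guessed the size of the gap.

What follows is electronic energy at ωB97M-V/def2-TZVP on geometries from B3LYP-D3(BJ)/def2-SVP in the gas phase, with each barrier counted from the separated molecules, wherever nothing else is named. The blind forecast that the oxazol-2-yl member would have the lower barrier holds: the barrier in electronic energy above the separated molecules at ωB97M-V/def2-TZVP//B3LYP-D3(BJ)/def2-SVP in the gas phase for the oxazol-2-yl member, 8.5 kcal/mol, is lower than that for the difluoromethyl member, 9.9 kcal/mol. On the size of the difference, the blind forecast of 2.5 kcal/mol for the gap by which the oxazol-2-yl member would lie below the other, both barriers taken in electronic energy above the separated molecules at ωB97M-V/def2-TZVP//B3LYP-D3(BJ)/def2-SVP in the gas phase, came out 1.1 kcal/mol too large, which counts as a hit. Going from the oxazol-2-yl group to the difluoromethyl group on C7, the barrier in electronic energy above the separated molecules at ωB97M-V/def2-TZVP//B3LYP-D3(BJ)/def2-SVP in the gas phase of the difluoromethyl member lies 1.4 kcal/mol above that of the oxazol-2-yl member.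

Now I look inside the two transition states. Bond orders are Wiberg bond orders in the IAO basis, at B3LYP-D3(BJ)/def2-SVP. The group stands on C7. The bond to ask about is therefore C2-C7, and then N4-C8. How long is each, and how far has each come? The two members are about the same in the C2-C7 distance, the N4-C8 distance, the mean share of their change in bond order that the two forming bonds have made and the synchronicity, all at the transition state. I turn to the balance within one member. C2-C7 and N4-C8 are about equally far along at the transition state of the difluoromethyl member. Where do these saddle points stand on the path? The transition state is early in both members.

I move on to where the step ends, at the closed ring. The reaction energy in electronic energy between the separate, relaxed molecules of the two sides at ωB97M-V/def2-TZVP//B3LYP-D3(BJ)/def2-SVP in the gas phase for the oxazol-2-yl member, -64.4 kcal/mol, is lower than that for the difluoromethyl member, -62.8 kcal/mol.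

I finish with the two barriers at the level of the geometries. The barrier in electronic energy above the separated molecules at B3LYP-D3(BJ)/def2-SVP in the gas phase for the oxazol-2-yl member, 5.2 kcal/mol, and that for the difluoromethyl member, 6.2 kcal/mol, are about the same.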